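`COC(=O)CC[C@H:4]([CH3:6])[O:8][C:5](SC)=[S:7]`

The reacting carbon C4 bears a hydrogen, the methyl carbon C6, the oxygen O8 and a chain that ends in a methyl ester group. O8 links C4 to C5, and C5 carries the doubly bonded sulfur S7 and a methylthio group. H6 is one of the three hydrogens on C6. The step as drawn is `COC(=O)CC[C@H:4]([CH3:6])[O:8][C:5](SC)=[S:7]>>COC(=O)CC[CH:4]=[CH2:6].CS[C:5](=[O:8])[SH:7]`.

As drawn, from left to right, this step is a Chugaev elimination.

H6-S7 forms, while H6-C6 and C4-O8 break. C6-C4 rises to a double bond, O8-C5 rises to a double bond and C5-S7 drops to a single bond. H6, C6, C4, O8, C5 and S7 make up a ring of six atoms at the transition state.

The forecaster reasoned that the soft and polarizable sulfur S7 would start the hydrogen transfer readily. It thought that the relatively strong C4-O8 bond would lag, so H6-C6 should change before C4-O8. The forecaster expected a late transition state, since the double-bond character at C6-C4 would need to be fairly developed before C4-O8 let go. The forecaster pictured a path in one stage with a single transition state and no intermediate. The forecaster guessed a value for the barrier from the class of the step.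

Two conventions apply from here on. What follows is electronic energy at B3LYP-D3(BJ)/def2-SVP in the gas phase, with each barrier counted from the minimum at the reactant end of the path, wherever nothing else is named. Bond orders are Wiberg bond orders in the IAO basis.

The atoms to watch are H6, S7 and O8. At 3% of the stretch of the path in which the bonds change, the electronic energy at B3LYP-D3(BJ)/def2-SVP in the gas phase is 15.6 kcal/mol above the minimum at the reactant end of the path, with H6-S7 at 2.29 Å (bond order 0.04), H6-C6 at 1.09 Å (0.90), C4-O8 at 1.60 Å (0.79).

How many stages does the path have? The blind forecast that the path would run in one stage holds: the path runs in one stage.

Where does the transition state lie? The transition state comes at 60% of the stretch of the path in which the bonds change. The blind forecast that the transition state would be late does not hold: judged by how far the bond changes have come at the transition state, 48% on average (under 40% early, over 60% late), the transition state is central; the per cent of the stretch says where it lies on the way, which is another measure.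

How high is that transition state? The calculation finds a barrier of 38.9 kcal/mol above the minimum at the reactant end of the path, in electronic energy at ωB97M-V/def2-TZVP//B3LYP-D3(BJ)/def2-SVP in the gas phase. Along the path itself the climb comes out as a barrier of 33.1 kcal/mol above the minimum at the reactant end of the path, in electronic energy at B3LYP-D3(BJ)/def2-SVP in the gas phase. The blind forecast of 33.0 kcal/mol for the barrier in electronic energy above the minimum at the reactant end of the path at B3LYP-D3(BJ)/def2-SVP in the gas phase was 0.1 kcal/mol too low, which counts as a hit.

In which sequence do the bonds change? The blind forecast that H6-C6 would change before C4-O8 along the path does not hold: along the path C4-O8 changes before H6-C6. The bond to follow now is C4-O8. C4-O8 is half changed at 44% of the stretch of the path in which the bonds change. At the transition state, C4-O8 is further along than H6-C6, and at the transition state, C4-O8 is further along than H6-S7.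

What of the two bonds at H6? Along the path H6-C6 and H6-S7 change together. H6-C6 is half changed at 65% of the stretch of the path in which the bonds change, and H6-S7 is half changed at 67% of that stretch.

Then H6, S7 and O8 come up again. At 98% of the stretch of the path in which the bonds change, the electronic energy at B3LYP-D3(BJ)/def2-SVP in the gas phase is 19.2 kcal/mol above the minimum at the reactant end of the path, with H6-S7 at 1.37 Å (bond order 0.88), H6-C6 at 1.90 Å (0.07), C4-O8 at 2.41 Å (0.03).

The point at 98% of that stretch is not the path's end: its energy stands 10.8 kcal/mol above the minimum at the product end of the path. The step carries a reaction energy of 8.4 kcal/mol between the minima at the two ends of the path, in electronic energy at B3LYP-D3(BJ)/def2-SVP in the gas phase.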